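`[BH3-:1][NH3+:4].C/[N:6]=[CH:3]/CCC#N`

The bonds to be made are H4-N6 and H1-C3, those to be broken H4-N4 and B1-H1, in this reaction: `[BH3-:1][NH3+:4].C/[N:6]=[CH:3]/CCC#N>>[BH2:1][NH2:4].C[NH:6][CH2:3]CCC#N`.

The step drawn here, read from left to right, is a transfer of two hydrogens from an amine borane to an imine.

What are the two molecules? In the amine borane, B1 is bonded to N4, with a formal minus charge on B1 and a formal plus charge on N4. Each of the two bears three hydrogens, H1 among those on B1 and H4 among those on N4.

And the imine? C3 and N6 share a double bond. N6 bears a methyl group, and C3 bears one hydrogen and a chain of two methylene groups that ends in the cyano group.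

What is new in the products? N6 now bears the former H4 and C3 bears the former H1, and C3-N6 drops to a single bond. B1 and N4 bear two hydrogens each and no formal charge.

Both barriers start from the separated molecules; B3LYP-D3(BJ)/def2-SVP, gas phase, is the level of geometries, harmonic frequencies and energies alike; in this class two molecules meet at the saddle point. The zero-point energy is the vibrational energy left at absolute zero; the saddle point's share less the starting point's is added to the electronic barrier. For this step the calculation gives 5.5 kcal/mol in electronic energy and 4.2 kcal/mol with zero-point energy: its correction is -1.3 kcal/mol.

Four in five corrections among 113 counted steps of this class fall between -1.9 kcal/mol and -0.8 kcal/mol; the median is -1.4 kcal/mol; the step told here lies inside that range. The class's lesson for a further step: electronic barrier less 1.4 kcal/mol for the barrier with zero-point energy; a margin of 0.6 kcal/mol covered at least four in five counted steps. Tried on this step: 5.5 kcal/mol with 1.4 kcal/mol taken off comes to 4.1 kcal/mol; the calculation gives 4.2 kcal/mol: 0.1 kcal/mol off, inside the margin. This step's electronic barrier is better taken from ωB97M-V/def2-TZVP, which on the same geometries gives 12.6 kcal/mol.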